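`C/[N:3]=[N+:8](\C)[N-:2]C.FC(F)(F)[C:1]#[CH:5]>>C[N:3]1[N:8](C)[N:2](C)[C:1](C(F)(F)F)=[CH:5]1`

`C/[N:3]=[N+:8](\C)[N-:2]C.CC[C:1]#[CH:5]>>CC[C:1]1=[CH:5][N:3](C)[N:8](C)[N:2]1C`

Each of the two reactions drawn here, read from left to right, is a 1,3-dipolar cycloaddition of an azimine to an alkyne.

The one change between the two structures lies on C1: the trifluoromethyl member carries a trifluoromethyl group there, and the ethyl member carries an ethyl group. All else in the two drawings is shared. The azimine is a chain of three nitrogens, N3, N8 and N2, each bearing a methyl group; N3 is double-bonded to N8, N8 has a formal positive charge and N2 a formal negative charge. The alkyne in each member is terminal, with C1 triple-bonded to C5 and a hydrogen on C5. In both members two bonds form, N3-C5 and N2-C1, and no bond breaks in the drawing. N3-N8 drops to a single bond, and C5-C1 drops to a double bond. The varied group thus stands directly on a reacting atom, one that gains a bond to N2. Each product is a neutral five-membered ring of N3, N8, N2, C1 and C5, with a methyl group on each of the three nitrogens and a double bond between the two carbons.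

Gaps of 1.0 kcal/mol or less are left uncalled; the zero of both barriers is the separated molecules; electronic energy and the gas phase apply to every barrier here; one set of geometries, from B3LYP-D3(BJ)/def2-SVP, serves both levels.

The trifluoromethyl member's barrier stands at 21.7 kcal/mol and the ethyl member's at 30.6 kcal/mol at B3LYP/def2-SVP; between the two lies a gap of 8.9 kcal/mol, the trifluoromethyl member being the lower.

At B3LYP-D3(BJ)/def2-SVP the barrier is 14.3 kcal/mol for the trifluoromethyl member and 22.9 kcal/mol for the ethyl member; the gap is 8.6 kcal/mol, and the lower barrier is the trifluoromethyl member's.

Between B3LYP/def2-SVP and B3LYP-D3(BJ)/def2-SVP the two barriers move by -7.4 kcal/mol (the trifluoromethyl member) and -7.7 kcal/mol (the ethyl member); the gap, the ethyl member's barrier less the trifluoromethyl member's, goes from +8.9 kcal/mol to +8.6 kcal/mol: a move of 0.3 kcal/mol.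

Among 354 counted pairs that 297 reactions of the class form, the median size of a barrier's move is 8.6 kcal/mol, that of a gap's move 0.4 kcal/mol; 0.8 kcal/mol or less is the move of eight gaps in ten; of the 214 pairs with a called gap at B3LYP/def2-SVP the order is the same at B3LYP-D3(BJ)/def2-SVP for 196, the other way round for 2 and too close to call for 16; the class's count takes in this pair too.

When a further pair of the class is taken up, the gap at B3LYP/def2-SVP carries over to B3LYP-D3(BJ)/def2-SVP as it is, within 0.8 kcal/mol in eight cases of ten; a single barrier is another matter: its median move, 8.6 kcal/mol, is at least twice the gap's, 0.4 kcal/mol; the 0.8 kcal/mol comes from the spread of the gaps' moves and says nothing of the error of either level.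

With 0.3 kcal/mol, the move of this pair's gap lies within the allowance of 0.8 kcal/mol; the order of the two holds, with the trifluoromethyl member the lower at B3LYP/def2-SVP as at B3LYP-D3(BJ)/def2-SVP.

How often such an estimate holds was counted on some computed cases of the class; for further cases it may hold less often.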